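Question: which bonds change in the step `CCC[C@H:1]([C:7]#[CH:6])[O:8][S:9]C>>CCC[CH:1]=[C:7]=[CH:6][S@@:9](C)=[O:8]`, between which atoms, and how high is its barrier? C1 is a stereocentre that bears a propyl chain, one hydrogen, the oxygen O8 and the alkyne carbon C7. C7 is triply bonded to C6, a terminal carbon with one hydrogen. O8 is singly bonded to S9, and S9 carries a methyl group. As drawn, from left to right, this step is a [2,3]-sigmatropic rearrangement of a propargylic sulfenate to an allenyl sulfoxide. Five atoms react: C1, O8, S9, C6 and C7. The propyl chain and the methyl group lie outside this set, and each stays on its atom as drawn. In the reactant, two short chains leave C1, one through O8 to S9 and the other through C7 to C6, so S9 and C6 are the two ends that meet. C6-S9 forms and C1-O8 breaks in the same step. C7-C1 rises to a double bond, and O8-S9 rises to a double bond. C6-C7, a triple bond in the reactant, is a double bond in the product. At the saddle point the reacting atoms form a ring of five atoms: C1, C7, C6, S9 and O8. In the product, C1 bears the propyl chain and one hydrogen, and C6 bears one hydrogen and S9. S9, drawn with a defined configuration, bears the methyl group and O8. On geometries from B3LYP-D3(BJ)/def2-SVP throughout: electronic energies in the gas phase, with barriers from the reactant at its lowest located minimum. The barrier of this step: 23.3 kcal/mol at B3LYP/def2-SVP; 21.4 kcal/mol at B3LYP-D3(BJ)/def2-SVP; the move, -1.9 kcal/mol. Over 42 steps of the class, computed alike, that change has a median of -2.3 kcal/mol; its middle eight tenths run from -4.0 kcal/mol to -0.5 kcal/mol: this step lies inside that span. The barrier at B3LYP/def2-SVP with the class's median added came within 1.8 kcal/mol of the barrier at B3LYP-D3(BJ)/def2-SVP in eight of ten or more of these steps: allow for as much on a next step of the class. For this step too the sum came within the allowance: 21.0 kcal/mol, 0.4 kcal/mol from its barrier at B3LYP-D3(BJ)/def2-SVP; taken as it is, the barrier at B3LYP/def2-SVP misses that at B3LYP-D3(BJ)/def2-SVP by 1.9 kcal/mol; this step is one of the 42 steps counted.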